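`COC(OC)/[CH:7]=[CH:9]/[CH2:3][S@:8](C)=[O:2]`

C7-O2 forms and C3-S8 breaks in the step `COC(OC)/[CH:7]=[CH:9]/[CH2:3][S@:8](C)=[O:2]>>COC(OC)[C@@H:7]([CH:9]=[CH2:3])[O:2][S:8]C`. The step drawn here, read from left to right, is a [2,3]-sigmatropic rearrangement of an allylic sulfoxide or selenoxide (the Mislow-Evans type).

The reactant is an open chain. Its acetal carbon bears two methoxy groups and one hydrogen, and it is bonded to C7. C7 and C9 are the two carbons of a double bond, drawn trans, and each bears one hydrogen. C9 is bonded to the methylene carbon C3, and C3 is bonded to the sulfur S8. S8 bears a methyl group and is drawn with a double bond to the oxygen O2; the structure specifies its configuration, which makes S8 a stereocentre. The five reacting atoms along the chain are C7, C9, C3, S8 and O2. At the saddle point these atoms form a ring of five atoms.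

In the same step, C9-C3 rises to a double bond, C7-C9 drops to a single bond, and S8-O2 drops to a single bond. The acetal carbon with its two methoxy groups and the methyl group on S8 stay bonded as they were.

What is new in the product is a terminal vinyl group, made up of C9 and C3, and an oxygen link between carbon and sulfur. C7 now bears hydrogen, the acetal carbon, the vinyl group and O2, and it is the stereocentre as drawn. O2 joins C7 to S8, and S8 keeps its methyl group.

Both barriers count from the reactant at its lowest located minimum, at B3LYP-D3(BJ)/def2-SVP in the gas phase, with geometries and harmonic frequencies of that level; in this class one molecule passes through the saddle point. Vibrations keep half a quantum each even at absolute zero: the zero-point energy; its change on the way to the saddle point goes into the barrier. A correction of -1.1 kcal/mol leads from 13.5 kcal/mol in electronic energy to 12.4 kcal/mol with zero-point energy. Over 114 counted reactions of the class: a median of -0.7 kcal/mol, -1.0 kcal/mol to -0.5 kcal/mol for four in five. Taking 0.7 kcal/mol off the electronic barrier of each of these reactions gave the one with zero-point energy to within 0.3 kcal/mol in at least four cases in five: the margin to keep. 13.5 kcal/mol less 0.7 kcal/mol leaves 12.8 kcal/mol; computed: 12.4 kcal/mol; the gap, 0.4 kcal/mol, lies outside the margin. This step's electronic barrier is better taken from ωB97M-V/def2-TZVP, which on the same geometries gives 26.0 kcal/mol.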